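In the step `C(F)(c1c(c[c:2]c(c1)N(C[CH:9]=[CH2:5])C(=O)[C@]1(OC1)C)[N+](=O)[O-])(F)F>>N1(c2[c:2](cc(c(C(F)(F)F)c2)[N+]([O-])=O)[CH2:5][CH:9]C1)C(=O)[C@@]1(CO1)C`, one bond has to be made, C5-C2, and none has to be broken as drawn; C5-C9 becomes single. As drawn, the step is an attack of an aryl radical on an allyl group that makes a six-membered ring. Both reacting carbons belong to one molecule. C2 is the radical carbon of the benzene ring, and the amide nitrogen is attached to the ring carbon next to it. The same nitrogen carries the allyl group, in which C5 is the terminal methylene carbon and C9 its neighbour. On the benzene ring, the trifluoromethyl group stands para to C2 and the nitro group meta to it. The nitrogen also bears a carbonyl group, attached to the methyl-bearing carbon of an epoxide, and that three-membered ring is the same on both sides of the equation. In the product, C9 is the radical carbon.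

How close do C5 and C2 come at the saddle point, and what has happened there to C5-C9? The drawn double bond has C5-C9 at 1.32 Å at the reactant end. The calculation shows a C5-C2 distance of 2.33 Å at the transition state, beside C5-C9 of length 1.34 Å at the transition state. The closed ring has C5-C2 of length 1.51 Å at the product end, beside a C5-C9 separation of 1.49 Å at the end of the path.

How large is the barrier, and where does the step finish? As to the energies, barriers start from the path's first minimum, in gas-phase free energy (298 K and 1 atm, low modes treated after Grimme). Both geometries and energies were produced by the neural network potential OrbMol v2. The step faces a barrier of 3.9 kcal/mol. The ring closure comes with a -39.5 kcal/mol reaction energy, from one end of the path to the other. The barrier comes from one initial conformer. The potential was fitted to ωB97M-V/def2-TZVPD.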